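`[F:2][C:6][F:1].CC(C)(c1c(F)c(F)c(F)c(F)c1F)[C:3]#[CH:9]>>CC(C)(c1c(F)c(F)c(F)c(F)c1F)[C:3]1=[CH:9][C:6]1([F:2])[F:1]`

`[F:2][C:6][F:1].CC(C)(c1cccc(F)c1)[C:3]#[CH:9]>>CC(C)(c1cccc(F)c1)[C:3]1=[CH:9][C:6]1([F:2])[F:1]`

The two reactions drawn here belong to one class: read from left to right, each is an addition of a singlet carbene to an alkyne (a cyclopropene forms).

The single change between the two structures is the aryl group of the alkyne: the pentafluorophenyl member carries a fluorine on each of the five ring carbons not attached to the chain, and the 3-fluorophenyl member carries one fluorine, meta to the ring carbon attached to the chain, with hydrogen on the other four. One reactant in each member is the same carbene: C6 bears F1 and F2 and has no other substituent. The other reactant is a terminal alkyne: C9 bears a hydrogen, and C3 bears a quaternary carbon that holds two methyl groups and the aryl ring. Two bonds form in both members, C6-C9 and C6-C3, and no bond is drawn as broken. C9-C3 is drawn triple in the alkyne and double in the product. The changed group sits further off: the quaternary carbon lies next to C3, and the aryl ring is attached to that carbon, so the ring stands on no atom that gains a bond, but on an atom next to one. Each product is a cyclopropene, with one three-membered ring. The atoms of that ring are C3, C9 and C6: C6 holds F1 and F2, C9 keeps its hydrogen, and C3 keeps the quaternary carbon with the aryl ring.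

No lower barrier is named where the two lie within 1.0 kcal/mol; each structure is optimised at B3LYP-D3(BJ)/def2-SVP, and the harmonic frequencies are computed on it at the same level; the zero of both barriers is the separated molecules; the barriers are given at B3LYP-D3(BJ)/def2-SVP, in the gas phase, all of them; 298.15 K and 1 atm, ideal gas, are the conditions of the free energies; at the saddle point the two molecules move as one: of two molecules' translation and rotation only one molecule's is left, and the free energy counts that loss where the electronic energy does not. The pentafluorophenyl member comes to a barrier of 3.1 kcal/mol in electronic energy, the 3-fluorophenyl member to one of 5.7 kcal/mol: the two lie 2.6 kcal/mol apart, and the pentafluorophenyl member has the lower barrier. For the pentafluorophenyl member the barrier in free energy is 14.9 kcal/mol, for the 3-fluorophenyl member it is 17.5 kcal/mol; the gap is 2.6 kcal/mol, and the lower barrier is the pentafluorophenyl member's. From electronic energy to free energy the pentafluorophenyl member's barrier moves by +11.8 kcal/mol and the 3-fluorophenyl member's by +11.8 kcal/mol; the gap, the 3-fluorophenyl member's barrier less the pentafluorophenyl member's, stays at +2.6 kcal/mol: unchanged to the tenth. Among 79 counted pairs that 36 reactions of the class form, a barrier's move has a median size of 11.8 kcal/mol, a gap's move one of 0.2 kcal/mol, and eight of ten gaps move by no more than 0.5 kcal/mol; 33 of the pairs have a gap that is called in electronic energy: in free energy the order is kept in 30 of these, turned round in none and too close to call in 3; this pair is among those counted. Turning to a further pair of the class, the gap in free energy is usually found within 0.5 kcal/mol of the gap in electronic energy; a barrier by itself moves by 11.8 kcal/mol in the median, at least twice as far as a gap (0.2 kcal/mol); what is counted is what the change of the kind of energy does to a pair's gap, not the error of the harmonic treatment. With 0.0 kcal/mol, the move of this pair's gap lies within the allowance of 0.5 kcal/mol; the pair's order holds: the pentafluorophenyl member has the lower barrier in electronic energy and in free energy.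

How often such an estimate holds was counted on some computed cases of the class; for further cases it may hold less often.

With the geometries unchanged, a better level, ωB97M-V/def2-TZVP, gives electronic barriers of 10.2 kcal/mol for the pentafluorophenyl member and 12.3 kcal/mol for the 3-fluorophenyl member.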